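Take the reaction as drawn, `O=[C:7]1[CH2:5][C@:1](c2cccc(F)c2)(C(F)(F)F)[O:6]1>>O=[C:7]=[CH2:5].Fc1cccc([C:1](C(F)(F)F)=[O:6])c1`, and start at C1. This ring carbon carries four different groups: the ring oxygen O6, the methylene carbon C5, a trifluoromethyl group, and a phenyl ring with one fluorine meta to the point of attachment. It bears no hydrogen. C5, next to it, has two hydrogens, and its two other neighbours are C1 and C7. C7 is the carbonyl carbon of the lactone: it holds the doubly bonded oxygen outside the ring and is joined to O6 on its other side. The reactant is a four-membered lactone, with one oxygen and three carbons in the ring.

Now read across the arrow. The right-hand side holds two molecules, so the ring has to come apart at two places. C5-C1 breaks, and O6-C7 breaks. One fragment holds C5, C7 and the outer carbonyl oxygen: C5-C7 rises to a double bond, and this fragment is ketene, `[CH2:5]=[C:7]=O`. The other fragment holds C1 and O6: C1-O6 rises to a double bond, and this fragment is the aryl trifluoromethyl ketone `[O:6]=[C:1](c1cccc(F)c1)C(F)(F)F`. The oxygen of the ketone is the former ring oxygen, and the oxygen of the ketene is the old carbonyl oxygen of the lactone. The trifluoromethyl group and the fluorinated phenyl ring stay on C1, and the two hydrogens stay on C5. No hydrogen changes place. Each new double bond joins two atoms that are already neighbours in the ring, and no bond forms between atoms that were apart. C1 is a stereocentre in the reactant; in the ketone it is a carbonyl carbon, and the stereocentre is gone. How high is the barrier to this split?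

Energies are electronic, at B3LYP-D3(BJ)/def2-SVP; the barrier is counted from the minimum at the reactant end of the path; each number in a solvent rests on single points at the gas-phase geometries and is set against the gas phase; 0.5 kcal/mol or less counts as about the same. For this split of the ring, the calculation gives a barrier of 53.0 kcal/mol in the gas phase. For acetonitrile, the conductor-like model raises the barrier by 2.0 kcal/mol; SMD raises it by 2.8 kcal/mol. For toluene, the conductor-like model raises the barrier by 1.1 kcal/mol; SMD raises it by 1.4 kcal/mol. In the conductor-like model the barrier comes out 0.9 kcal/mol higher in acetonitrile than in toluene. The charges are IAO charges. The labelled atoms are C1, C5, C7 and O6, the atoms of the ring as drawn, where the C5-C1 and O6-C7 bonds break and the C5-C7 and C1-O6 bonds each rise to a double bond. At the transition state the labelled atoms bear 0.27 e more charge, signs aside, than at the reactant end of the path. In every 100 steps computed alike whose labelled atoms bear over 0.10 e more charge, signs aside, at the transition state, acetonitrile in the conductor-like model lowers the barrier in 64, raises it in 16 and leaves it about the same in 20: this step belongs to the 16 with the higher barrier; in SMD acetonitrile raises this step's barrier.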